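The forecaster thought straight away of the diene inside the pyrone ring. I write the step down as drawn before anything else: `C[c:5]1c(=O)o[cH:9][cH:3][cH:8]1.FC(F)(F)[C:6]#[CH:2]>>C[C@:5]12C(=O)O[C@H:9]([CH:3]=[CH:8]1)[C:6](C(F)(F)F)=[CH:2]2`.

As drawn, from left to right, this step is a Diels-Alder reaction of a 2-pyrone with an alkyne.

Partner A is `C[c:5]1[cH:8][cH:3][cH:9]oc1=O`, which bears C3, C5, C8 and C9, and partner B is `[CH:2]#[C:6]C(F)(F)F`, which bears C2 and C6.

I read the atoms one by one. C5 carries the methyl group and is joined to the carbonyl carbon of the ring. C9 is joined to the ring oxygen. C5, C8, C3 and C9 form an unbroken chain of four carbons, and that chain is the diene. On partner B, C6 carries the trifluoromethyl group and C2 carries a hydrogen. Two new bonds must close: C5-C2 and C9-C6. In the product the ester group bridges C5 and C9. As drawn, C2-C6 is a triple bond on the left and a double bond on the right. That settles the connections, so I turn to the forecast.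

The forecaster reasoned that the lactone would hold the diene back. It thought that some stabilisation of the ring would have to be partly given up on the way to the saddle. It judged alkynes to be slower partners than alkenes, because the in-plane overlap at the saddle should be less favourable. The forecaster concluded that these costs would decide the height of the saddle above the complex.

Next came the two bonds. The forecaster reasoned that the methyl group and the carbonyl on C5 would get in the way of C2. It mistook C9 beside the ring oxygen for the electron-rich end, which in this diene is C5. It therefore expected C9 to reach toward C6 more readily, even with the trifluoromethyl group on C6. The forecaster concluded that C9-C6 should be the shorter of the two forming bonds. It pictured the diene only partly distorted and the alkyne only mildly bent. The forecaster inferred that the transition state should stand central on the path.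

Now I open the calculation. I need the convention before I give any height. The level is ωB97M-V/def2-TZVP//B3LYP-D3(BJ)/def2-SVP in the gas phase and the energies are given in free energy (harmonic, 1 M), unless something else is named; a barrier is counted from the complex of the two partners.

I take the height of the saddle now. The calculation arrives at a barrier of 27.6 kcal/mol in free energy (harmonic, 1 M) above the complex of the two partners at ωB97M-V/def2-TZVP//B3LYP-D3(BJ)/def2-SVP in the gas phase. The blind forecast of 27.0 kcal/mol for the barrier in free energy (harmonic, 1 M) above the complex of the two partners at ωB97M-V/def2-TZVP//B3LYP-D3(BJ)/def2-SVP in the gas phase was 0.6 kcal/mol too low, which counts as a hit.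

I note the far side of the saddle as well. The step as a whole comes to a reaction energy of -31.6 kcal/mol in free energy (harmonic, 1 M) between the minima at the two ends of the path at ωB97M-V/def2-TZVP//B3LYP-D3(BJ)/def2-SVP in the gas phase.

I go to the geometry of the saddle, one new bond at a time. The optimised structure has C5-C2 at 2.29 Å at the transition state. The forecast of 2.32 Å for C5-C2 was 0.03 Å too long, which counts as a hit.

Now the second new bond. The same structure has C9-C6 at 2.19 Å. The forecast of 2.18 Å for C9-C6 was 0.01 Å too short, which counts as a hit.

I set the two side by side. C5-C2 at the transition state, 2.29 Å, is longer than C9-C6, 2.19 Å. For scale, the finished bonds stand at C5-C2 at 1.53 Å at the product end of the path and C9-C6 at 1.52 Å.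

Lengths alone leave me short of an answer on how far the bonds have come, so I switch to bond orders. The bond orders are of Wiberg's kind, in the IAO basis and the charges are IAO charges, at B3LYP-D3(BJ)/def2-SVP.

The old framework comes first. The alkyne carbons show a C2-C6 bond order of 2.45 at the transition state. Inside the ring I find a C8-C3 bond order of 1.45. I check the flow of charge between the partners. Partner A has given up 0.10 e of charge at the transition state, and partner B has taken up 0.10 e of charge at the transition state.

Along the path the bonds change in one stage.

How far have the new bonds come at the saddle? C5-C2 stands at 31% of its change in bond order at the transition state, and C9-C6 stands at 34% of its change in bond order. C9-C6 and C5-C2 are about equally far along at the transition state. On average the two forming bonds stand at 32% of their change in bond order at the transition state. The blind forecast that the transition state would be central does not hold: the saddle point is early.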